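The reaction as drawn, `CCC/[C:9](C)=[S+:5]/[O-:3].c1csc([C:2]#[CH:7])c1>>CCC[C@@:9]1(C)[S:5][O:3][CH:7]=[C:2]1c1cccs1`, puts a methyl group and a propyl chain on C9, and that carbon carries no hydrogen. C9 is double-bonded to S5, which bears a formal positive charge, and S5 is joined to O3, which bears a formal negative charge. The partner `CCC/[C:9](C)=[S+:5]/[O-:3]` offers a chain of three atoms, with carbon at one end, sulfur in the middle and oxygen at the other end. The other partner, `[CH:7]#[C:2]c1cccs1`, is a thiophene ring with an ethynyl group on the carbon next to the ring sulfur. C2 is the alkyne carbon attached to that ring, and C7 is the terminal alkyne carbon, which carries a hydrogen. The two ends of the triple bond differ, and so do the two ends of the three-atom chain, so the partners can meet in two orientations. The product `CCC[C@@:9]1(C)[S:5][O:3][CH:7]=[C:2]1c1cccs1` records one of them: C9 is bonded to C2, and O3 to C7. Its ring has five members, in the order C9, S5, O3, C7, C2. Reading round that ring, C9 carries the methyl group, the propyl chain, S5 and C2, four different substituents, and the drawing gives it a defined configuration. The thiophene ring stands on C2, directly beside C9, and the hydrogen stands on C7. The formal charges on S5 and O3 are gone from the drawing. Two bonds form in this step, C9-C2 and O3-C7. C9-S5 drops to a single bond. The triple bond C2-C7 appears as a double bond in the product. At the saddle point the reacting atoms form a ring of five atoms.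

No structure was relaxed in a solvent: each number there rests on single points at the gas-phase geometries and is set against the gas phase; energies are electronic, at B3LYP-D3(BJ)/def2-SVP, the barrier counted from the complex of the two partners; 0.5 kcal/mol or less counts as about the same. The calculation finds a barrier of 21.6 kcal/mol in the gas phase. With the conductor-like model, acetonitrile raises the barrier by 2.4 kcal/mol; toluene raises it by 1.2 kcal/mol. With SMD, acetonitrile raises the barrier by 1.6 kcal/mol; toluene raises it by 0.7 kcal/mol. For acetonitrile SMD leaves the barrier 0.8 kcal/mol below the conductor-like model's, the larger of the two gaps between the models. The charges are IAO charges. The labelled atoms are C9, S5 and O3 of the three-atom chain and C2 and C7 of the triple bond: C9-C2 and O3-C7 form, C9-S5 drops to a single bond, C2-C7 goes from triple to double as drawn, and S5-O3 is drawn single on both sides. At the transition state the labelled atoms bear 0.49 e less charge, signs aside, than at the reactant end of the path. Take 100 steps computed alike whose labelled atoms bear over 0.10 e less charge, signs aside, at the transition state: acetonitrile in the conductor-like model lowers the barrier in 31 of them, leaves it about the same in 35 and raises it in 34; this step is among the 34 with the higher barrier; in SMD acetonitrile raises this step's barrier. Oxidised sulfur needs a larger basis than def2-SVP. With the geometries unchanged, a better level, ωB97M-V/def2-TZVP, gives this step a gas-phase barrier of 30.4 kcal/mol.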